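`C=[CH:1][C:7](O)(O)[C@@H:5](C)[CH:6]=O`

In the reactant two hydroxyl groups sit on C7, a methyl group sits on the neighbouring C5, and the aldehyde carbon C6 stands next to C5 on the other side, while C7 also bears the vinyl group through C1: `C=[CH:1][C:7](O)(O)[C@@H:5](C)[CH:6]=O>>C[CH:5]=[C:7](O)O.C=[CH:1][CH:6]=O`. In this step a carbon-carbon bond forms, two carbon-carbon bonds break and a carbon-carbon single bond becomes a double bond; the steps of its class, steps that start from one molecule, taken from two public data sets and computed anew, all share this pattern of bonds between the same elements. The sorting looks at the changing bonds and at which of them share an atom, at nothing beyond in the molecule; the members hold up to 10 non-hydrogen atoms.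

The reactant `C=[CH:1][C:7](O)(O)[C@@H:5](C)[CH:6]=O` is an open chain of five carbons with one methyl branch. C1 is the inner carbon of the vinyl group, joined by a double bond to a methylene end and by a single bond to C7. C7 has no hydrogen: its four bonds run to the two hydroxyl oxygens, to C1 and to C5. C5 is a stereocentre with one hydrogen, the methyl group, C7 and C6. C6 carries one hydrogen and a double bond to the aldehyde oxygen. In this step C7-C1 breaks and C5-C6 breaks, which splits the chain into two molecules. At the saddle point C1, C7, C5 and C6 form a ring of four reacting atoms. C7-C5 rises to a double bond in `C[CH:5]=[C:7](O)O`, an alkene with two hydroxyl groups on C7 and a methyl group and a hydrogen on C5. C6-C1 is the new bond in `C=[CH:1][CH:6]=O`, where the aldehyde carbon C6 now bears the vinyl group.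

The two barriers told here count from the minimum at the reactant end of the path; in this class one molecule passes through the saddle point; all at B3LYP-D3(BJ)/def2-SVP, geometries and harmonic frequencies too, as an ideal gas at 298.15 K and 1 atm. To the electronic barrier are added the changes in zero-point energy and thermal enthalpy and the entropy term, which is minus the temperature times the change in entropy. -0.4 kcal/mol: that is the correction of this step, whose barrier is 64.0 kcal/mol in electronic energy and 63.6 kcal/mol in free energy. Among 406 steps of this class the correction runs from -3.5 kcal/mol to -1.0 kcal/mol in four cases of five, with -2.1 kcal/mol as its median; the step told here lies over that range. On a further step of the class take 2.1 kcal/mol off the electronic barrier and keep a margin of 1.4 kcal/mol: that held in at least four of five counted steps. Checked on this step itself: 61.9 kcal/mol from the rule, 63.6 kcal/mol from the calculation, a distance of 1.7 kcal/mol, outside the margin.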